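Problem. For the step `C[CH:9]([O:7][N:2]=O)[CH2:6]O>>C[CH:9]=[O:7].O=[N:2][CH2:6]O`, how high is the barrier and what is the reaction energy? The convention for the answer is this: barriers are counted from the reactant as the data set optimised it on its own; unless something else is named they are given in electronic energy, in the gas phase, at B3LYP-D3/TZVP. Bond orders and charges are ours, at B3LYP-D3(BJ)/def2-SVP on the geometries of the RGD1 data set; the energies are that set's own, at B3LYP-D3/TZVP; the set assigned the saddle point to this reaction with a trained classifier, and it reports no path followed from it at a DFT level.

Solution. The reactant `C[CH:9]([CH2:6]O)[O:7][N:2]=O` is a nitrite ester. C9 bears a methyl group, the oxygen O7 and the methylene carbon C6, which in turn bears a hydroxyl group. O7 is bonded to the nitrogen N2, and N2 has a double bond to a second oxygen. The products are `C[CH:9]=[O:7]` and `O=[N:2][CH2:6]O`. Setting the two sides next to each other gives the list of changes. C6-N2 forms. C9-C6 breaks. O7-N2 breaks. C9-O7 rises to a double bond, which gives the aldehyde. The four atoms C9, O7, N2 and C6 are all that take part, so the transition state has the shape of a ring of four atoms.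

How high should such a barrier be? The forecaster reasoned that a ring of four reacting atoms is an awkward arrangement for trading bonds. It reasoned that the nitrogen has to change its partner while it keeps its own oxygen, and that the carbon-carbon bond to be given up is a strong one with nothing built in to help it part. The forecaster thought that the new carbonyl group would repay its share of the cost only once the oxygen has drawn close to its carbon. The methyl and hydroxyl groups were expected to help somewhat, but the forecaster judged that they could not remove the handicap of the small ring. From all this a high barrier was expected.

The calculation gives a barrier of 55.1 kcal/mol in electronic energy at B3LYP-D3/TZVP in the gas phase (above the reactant as the data set optimised it on its own). On the barrier: the blind forecast of 48.0 kcal/mol for the barrier in electronic energy at B3LYP-D3/TZVP in the gas phase (above the reactant as the data set optimised it on its own) came out 7.1 kcal/mol too low. For the balance between the two sides the calculation gives an 11.4 kcal/mol reaction energy in electronic energy at B3LYP-D3/TZVP in the gas phase (between the molecules of the two sides, each as the data set optimised it on its own). For the back reaction, in which the two products combine, it gives a 43.8 kcal/mol reverse barrier in electronic energy at B3LYP-D3/TZVP in the gas phase (above the separate products, each as the data set optimised it on its own).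

What does the ring look like at the saddle point? The forecaster expected the new carbon-nitrogen contact to be long there, since it pictured the nitrogen approaching the methylene carbon from the side. The carbon-carbon bond was expected to be stretched beyond its normal length without being severed.

The calculated geometry has C6-N2 at 2.30 Å at the transition state and C9-C6 at 2.18 Å, with O7-N2 at 1.87 Å. On the forming bond: the forecast of 2.15 Å for C6-N2 came out 0.15 Å too short, which counts as a hit. On the breaking carbon-carbon bond: the forecast of 2.05 Å for C9-C6 came out 0.13 Å too short, which counts as a hit.

How far has each bond come? A word on the measure: by bond order is meant the Wiberg bond order in the IAO basis, by charge the IAO charge, at B3LYP-D3(BJ)/def2-SVP on the data set's geometries. The calculation gives a C6-N2 bond order of 0.30 at the transition state, a C9-C6 bond order of 0.40 and an O7-N2 bond order of 0.45. The growing carbonyl shows a C9-O7 bond order of 1.35. As shares of the whole change: C6-N2 has made 30% of its change in bond order, and C9-C6 has made 59% of its change in bond order. For the third bond, O7-N2 has made 59% of its change in bond order. On the two breaking bonds: C9-C6 and O7-N2 are about equally far along at the transition state. Set against the forming bond, C9-C6 is further along than C6-N2 at the transition state. For the ring as a whole, on average the three forming and breaking bonds stand at 49% of their change in bond order at the transition state, and the saddle point is central.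

Answer: a barrier of 55.1 kcal/mol in electronic energy at B3LYP-D3/TZVP in the gas phase (above the reactant as the data set optimised it on its own); a reaction energy of 11.4 kcal/mol in electronic energy at B3LYP-D3/TZVP in the gas phase (between the molecules of the two sides, each as the data set optimised it on its own).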